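On seeing the structures, the forecaster thought of a methyl group that would have to be bound weakly to two carbons at once. What the drawings themselves show is quickly said. The reactant is `C[C:7](C)([C:1](N)=[C:4]=O)[CH3:3]` and the product is `C[C:7](C)=[C:1](N)[C:4](=O)[CH3:3]`. In the reactant the methyl carbon C3 sits on C7, which also carries two other methyl groups and is bonded to C1. C1 carries the amino group and is doubly bonded to C4, and C4 is doubly bonded to oxygen. In the product C3 sits on C4 as part of an acetyl group. Between the two drawings C3-C7 breaks and C3-C4 forms. C1-C4 drops to a single bond, and C1-C7 rises to a double bond. The reacting atoms C3, C7, C1 and C4 make a ring of four atoms at the saddle point.

The forecaster reasoned that a shift of this kind should be costly in itself, because a methyl group has no lone pair and no pi system that could support a bridging position. It thought that the groups at hand would help somewhat. The amino group on C1 was expected to push electron density toward C4 and to weaken the cumulated double bond. The forecaster judged that the product should be a good deal more stable than the reactant, and that this should pull the barrier below what an unassisted alkyl shift would cost. On geometry the forecaster argued that both partial bonds to C3 would have to be long and of like size, with the forming contact expected to be the longer of the two. The forecaster concluded that the transition state would be central.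

Now to the saddle point as the calculation has it. It shows lengths of 2.21 Å for C3-C7 and 2.04 Å for C3-C4 at the transition state. A word on terms: by bond order is meant the Wiberg bond order in the IAO basis, by charge the IAO charge, at B3LYP-D3(BJ)/def2-SVP on the data set's geometries. The calculation gives a C3-C7 bond order of 0.40 at the transition state and a C3-C4 bond order of 0.44. On the share of change in each: C3-C7 has made 60% of its change in bond order, and C3-C4 has made 44% of its change in bond order. For the pair, the two forming and breaking bonds have made 52% of their change in bond order on average. The two bonds of the carbon backbone show a C1-C4 bond order of 1.39 and a C1-C7 bond order of 1.18. The charges give C3 with a charge of -0.52 e, C4 with a charge of 0.32 e and C7 with a charge of 0.15 e.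

The next question is how high the saddle point stands, and for that a convention is needed: unless something else is named, an energy here is an electronic energy at B3LYP-D3/TZVP in the gas phase, and a barrier is counted from the reactant as the data set optimised it on its own. The RGD1 data set gives the energies, at B3LYP-D3/TZVP; ours, on the set's geometries, are the bond orders and charges, at B3LYP-D3(BJ)/def2-SVP; the set assigned the saddle point to this reaction with a trained classifier, and it reports no path followed from it at a DFT level. The data set lists this step in the opposite direction: the side told here as the reactant is the one that it lists as the product, and the barrier told here is counted from the data set's own energies of the saddle point and of that side. The calculation gives a 66.1 kcal/mol barrier in electronic energy at B3LYP-D3/TZVP in the gas phase (above the reactant as the data set optimised it on its own). For the two sides it gives a reaction energy in electronic energy at B3LYP-D3/TZVP in the gas phase (between the molecules of the two sides, each as the data set optimised it on its own) that comes to -14.0 kcal/mol. The way back has a reverse barrier of 80.1 kcal/mol in electronic energy at B3LYP-D3/TZVP in the gas phase (above the product as the data set optimised it on its own).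

That leaves the verdicts, item by item. On the barrier: the blind forecast of 42.0 kcal/mol for the barrier in electronic energy at B3LYP-D3/TZVP in the gas phase (above the reactant as the data set optimised it on its own) lies 24.1 kcal/mol under the calculated value. On the breaking bond: the blind forecast of 2.05 Å for C3-C7 at the transition state is 0.16 Å shorter than the calculated value. On the forming bond: the forecast of 2.20 Å for C3-C4 is 0.16 Å longer than the calculated value. On the position of the saddle point: the blind forecast that the transition state would be central holds: the saddle point is central.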